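I start with what is drawn. The chlorofuran `Cl[c:1]1o[cH:9][cH:8][cH:6]1` has its chlorine on C1, right next to the ring oxygen. On the other side of that oxygen stands C9, which bears a hydrogen. The aldehyde `CC(=O)OC[CH:5]=[O:7]` has the acetoxymethyl group on C5, and C5 is double-bonded to O7.

The furan offers two end carbons, C1 and C9. The carbonyl offers C5 and O7. I see two ways to pair them. In the meta way, drawn for the exo case as `Cl[c:1]1o[cH:9][cH:8][cH:6]1.CC(=O)OC[CH:5]=[O:7]>>CC(=O)OC[C@H:5]1[C@H:9]2O[C@:1](Cl)([CH:6]=[CH:8]2)[O:7]1`, C9-C5 forms and C1-O7 closes. In the ortho way, drawn for the endo case as `Cl[c:1]1o[cH:9][cH:8][cH:6]1.CC(=O)OC[CH:5]=[O:7]>>CC(=O)OC[C@H:5]1[C@:1]2(Cl)O[C@@H:9]([CH:8]=[CH:6]2)[O:7]1`, C1-C5 forms and C9-O7 closes. Either way C5-O7 drops to a single bond and C6-C8 rises to a double bond. In the meta product `CC(=O)OC[C@@H:5]1[O:7][C@@:1]2(Cl)[CH:6]=[CH:8][C@@H:9]1O2`, C1 ends up bonded to chlorine, the ring oxygen and O7. In the ortho product `CC(=O)OC[C@@H:5]1[O:7][C@@H:9]2[CH:8]=[CH:6][C@@:1]1(Cl)O2`, C1 is bonded to C5 and C9 holds the two oxygens. Each pairing comes in an endo and an exo form. That makes four paths: exo meta, endo meta, endo ortho and exo ortho. On each of them the reacting atoms form a ring of six atoms.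

What would one expect from the structures? The forecaster reasoned that the chlorine and the ring oxygen would push nucleophilic character onto C9. It reasoned that C5 would be the electrophilic end of the aldehyde. The forecaster thought that positive charge on the meta paths would sit on C1, with the chlorine and the ring oxygen to stabilise it. The ortho paths would put that charge on the unsubstituted C9. The forecaster expected that both meta paths would lie below both ortho paths. The forecaster argued that the endo form would bring the acetoxymethyl arm into contact with the ring at a cost. It expected exo below endo within each pairing.

The level is ωB97M-V/def2-TZVP//B3LYP-D3(BJ)/def2-SVP in the gas phase, the energies are given in electronic energy and a barrier is counted from the separated molecules, unless something else is named. The blind forecast that the barriers would rise in the order the exo meta path, the endo meta path, the exo ortho path and the endo ortho path does not hold: in rising order of the barrier in electronic energy above the separated molecules at ωB97M-V/def2-TZVP//B3LYP-D3(BJ)/def2-SVP in the gas phase: the endo meta path, 21.0 kcal/mol, and the endo ortho path, 21.0 kcal/mol, about the same; the exo meta path, 22.2 kcal/mol; the exo ortho path, 25.0 kcal/mol.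

Now I walk to the saddle points, one path at a time. By bond order is meant the Wiberg bond order in the IAO basis, at B3LYP-D3(BJ)/def2-SVP. The exo meta path shows C9-C5 at 1.85 Å and C1-O7 at 2.05 Å at the transition state of the exo meta path. C9-C5 has made 63% of its change in bond order, and C1-O7 has made 36% of its change in bond order. At the transition state of the exo meta path, C1-O7 is less advanced than C9-C5.

I go on to the endo meta path, with C9-C5 at 1.85 Å and C1-O7 at 2.06 Å at the transition state of the endo meta path. C9-C5 has made 64% of its change in bond order, and C1-O7 has made 35% of its change in bond order. At the transition state of the endo meta path, C1-O7 is less advanced than C9-C5.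

Next I take the endo ortho path, with C1-C5 at 1.91 Å and C9-O7 at 2.00 Å at the transition state of the endo ortho path. C1-C5 has made 59% of its change in bond order, and C9-O7 has made 41% of its change in bond order.

The exo ortho path remains, with C1-C5 at 1.95 Å and C9-O7 at 1.98 Å at the transition state of the exo ortho path. C1-C5 has made 58% of its change in bond order, and C9-O7 has made 42% of its change in bond order. The transition state is central in all four paths.

I commit to the barriers now, and I begin with the endo pair. The barrier in electronic energy above the separated molecules at ωB97M-V/def2-TZVP//B3LYP-D3(BJ)/def2-SVP in the gas phase of the endo meta path and that of the endo ortho path lie 0.0 kcal/mol apart, which counts as about the same. The endo meta path and the endo ortho path lie too close to name a winner. I set the exo forms beside the endo meta path. The barrier in electronic energy above the separated molecules at ωB97M-V/def2-TZVP//B3LYP-D3(BJ)/def2-SVP in the gas phase of the exo meta path lies 1.2 kcal/mol above that of the endo meta path. The barrier in electronic energy above the separated molecules at ωB97M-V/def2-TZVP//B3LYP-D3(BJ)/def2-SVP in the gas phase of the endo meta path lies 4.0 kcal/mol below that of the exo ortho path.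

One question remains: what do the two sides of each reaction give? In rising order of the reaction energy in electronic energy between the separate, relaxed molecules of the two sides at ωB97M-V/def2-TZVP//B3LYP-D3(BJ)/def2-SVP in the gas phase: the endo meta path, -3.4 kcal/mol, and the exo meta path, -3.4 kcal/mol, and the endo ortho path, -3.3 kcal/mol, about the same; the exo ortho path, -1.5 kcal/mol.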